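In `c1coc(/[CH:8]=[CH:5]/[CH:9]=[CH2:3])c1.C=CC(=O)[CH:7]=[CH2:4]>>C=CC(=O)[C@H:7]1[C@H:8](c2ccco2)[CH:5]=[CH:9][CH2:3][CH2:4]1`, C8 carries the furan ring and stands at one end of the chain C8, C5, C9, C3, whose other end, C3, is a methylene end. C7 carries the carbonyl group, and C4, joined to C7 by a double bond, is a second methylene end. The carbonyl carbon also bears a vinyl group that stays as drawn in the product, and the furan ring stays as drawn too. Two bonds form, C3-C4 and C8-C7, and the product holds a six-membered ring of C7, C8, C5, C9, C3 and C4. As drawn, C5-C8, C4-C7 and C3-C9 each drop to a single bond, and C9-C5 rises to a double bond.

The step drawn here, read from left to right, is a Diels-Alder reaction.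

The saddle point and the minima on both sides were optimised at B3LYP-D3(BJ)/def2-SVP in the gas phase. At that saddle point the reacting atoms form a ring of six atoms, and the shape is exo and s-cis: the oxygen of the carbonyl group on C7 lies on the same side of its bond to C7 as the double bond C4-C7. Every other level named below is a single point on those geometries. How high is the barrier at each level? What reaction energy comes with it? How far does each barrier stand from the one at the geometry's own level?

What follows is electronic energy at B3LYP-D3(BJ)/def2-SVP in the gas phase, with each barrier counted from the separated molecules, wherever nothing else is named. The calculation assigns the step a barrier of 5.5 kcal/mol in electronic energy above the separated molecules at B3LYP-D3(BJ)/def2-SVP in the gas phase. For the whole step it has a reaction energy that comes to -38.2 kcal/mol in electronic energy between the separate, relaxed molecules of the two sides at B3LYP-D3(BJ)/def2-SVP in the gas phase.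

A single point with another functional and another basis set comes next, and it yields a barrier of 15.2 kcal/mol in electronic energy above the separated molecules at B3LYP/6-31G(d)//B3LYP-D3(BJ)/def2-SVP in the gas phase. Beside that barrier stands a reaction energy that comes to -27.6 kcal/mol in electronic energy between the separate, relaxed molecules of the two sides at B3LYP/6-31G(d)//B3LYP-D3(BJ)/def2-SVP in the gas phase. In electronic energy in the gas phase, the change from B3LYP-D3(BJ)/def2-SVP to B3LYP/6-31G(d)//B3LYP-D3(BJ)/def2-SVP raises the barrier, counted from the separated molecules, by 9.7 kcal/mol.

The next three levels share one functional, and their basis sets differ. The first of the three keeps the basis set of the level before it and arrives at a barrier of 9.1 kcal/mol in electronic energy above the separated molecules at M06-2X/6-31G(d)//B3LYP-D3(BJ)/def2-SVP in the gas phase. Its counterpart for the whole step is a reaction energy that comes to -45.5 kcal/mol in electronic energy between the separate, relaxed molecules of the two sides at M06-2X/6-31G(d)//B3LYP-D3(BJ)/def2-SVP in the gas phase. In electronic energy in the gas phase, the change from B3LYP-D3(BJ)/def2-SVP to M06-2X/6-31G(d)//B3LYP-D3(BJ)/def2-SVP raises the barrier, counted from the separated molecules, by 3.6 kcal/mol.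

The second of the three has a barrier of 10.5 kcal/mol in electronic energy above the separated molecules at M06-2X/6-311+G(d,p)//B3LYP-D3(BJ)/def2-SVP in the gas phase. The two sides of the equation stand apart by a reaction energy that comes to -42.1 kcal/mol in electronic energy between the separate, relaxed molecules of the two sides at M06-2X/6-311+G(d,p)//B3LYP-D3(BJ)/def2-SVP in the gas phase. In electronic energy in the gas phase, the change from B3LYP-D3(BJ)/def2-SVP to M06-2X/6-311+G(d,p)//B3LYP-D3(BJ)/def2-SVP raises the barrier, counted from the separated molecules, by 5.0 kcal/mol.

The third brings a barrier of 12.3 kcal/mol in electronic energy above the separated molecules at M06-2X/def2-TZVP//B3LYP-D3(BJ)/def2-SVP in the gas phase. With it goes a reaction energy that comes to -39.4 kcal/mol in electronic energy between the separate, relaxed molecules of the two sides at M06-2X/def2-TZVP//B3LYP-D3(BJ)/def2-SVP in the gas phase. In electronic energy in the gas phase, the change from B3LYP-D3(BJ)/def2-SVP to M06-2X/def2-TZVP//B3LYP-D3(BJ)/def2-SVP raises the barrier, counted from the separated molecules, by 6.8 kcal/mol.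

The remaining level pairs a further functional with the basis set of the second of the three. There the step has a barrier of 11.5 kcal/mol in electronic energy above the separated molecules at ωB97X-D/6-311+G(d,p)//B3LYP-D3(BJ)/def2-SVP in the gas phase. The whole step comes out as a reaction energy that comes to -43.4 kcal/mol in electronic energy between the separate, relaxed molecules of the two sides at ωB97X-D/6-311+G(d,p)//B3LYP-D3(BJ)/def2-SVP in the gas phase. In electronic energy in the gas phase, the change from B3LYP-D3(BJ)/def2-SVP to ωB97X-D/6-311+G(d,p)//B3LYP-D3(BJ)/def2-SVP raises the barrier, counted from the separated molecules, by 6.0 kcal/mol.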